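A: Start with the drawing, `OC[C:9]([CH2:4][O:1][CH:7]=[CH2:5])=[CH2:3]`. An ether oxygen, O1, joins a vinyl group, C7 and C5, to the methylene C4. C4 hangs on C9, which carries a terminal methylene, C3, and a hydroxymethyl group.

B: And the product?

A: `OC[C:9](=[CH2:4])[CH2:3][CH2:5][CH:7]=[O:1]`. C5-C3 forms and O1-C4 breaks. C7-O1 rises to a double bond, which makes the aldehyde, and C4-C9 rises to a double bond as well. C5-C7 drops to a single bond, and C9-C3 drops to a single bond. The six reacting atoms form a ring at the transition state, in a chair shape.

B: The hydroxymethyl group stands on C9, an atom that makes and gives up no bond to a new partner. What would one expect from that?

A: The forecaster reasoned that the group's influence on the reacting ends would be slight. It thought that the group might bring the barrier down a little from the range usual for shifts of this kind. On the sequence, the forecaster pictured a somewhat dissociative saddle point, so the ether bond should stretch while the new carbon-carbon bond would still be long. The forecaster argued that turning an enol ether into a carbonyl should release much energy, so the transition state should come early. It expected a single passage, with no intermediate.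

B: Then let us walk the path. What are the conventions?

A: For the energies, barriers are counted from the minimum at the reactant end of the path; unless something else is named they are given in electronic energy, in the gas phase, at B3LYP-D3(BJ)/def2-SVP. For the bonds, the charges are IAO charges and the bond orders are of Wiberg's kind, in the IAO basis.

B: Where does the top of the path lie, and how do the two sigma bonds stand there?

A: Look at the ether bond and the gap between the two methylene ends: 41% into the stretch of the path in which the bonds change, the electronic energy at B3LYP-D3(BJ)/def2-SVP in the gas phase stands at 23.2 kcal/mol above the minimum at the reactant end of the path; C5-C3 is 2.40 Å long (bond order 0.29), O1-C4 is 1.94 Å long (0.43).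

B: That point is the saddle point itself?

A: Yes, the transition state comes at 41% of the stretch of the path in which the bonds change. The calculation gives a barrier of 23.2 kcal/mol in electronic energy above the minimum at the reactant end of the path at B3LYP-D3(BJ)/def2-SVP in the gas phase. A single-point energy on the same geometry yields a barrier of 29.8 kcal/mol in electronic energy above the minimum at the reactant end of the path at ωB97M-V/def2-TZVP//B3LYP-D3(BJ)/def2-SVP in the gas phase.

B: And the estimate of the height?

A: The blind forecast of 27.0 kcal/mol for the barrier in electronic energy above the minimum at the reactant end of the path at B3LYP-D3(BJ)/def2-SVP in the gas phase was 3.8 kcal/mol too high.

B: What about the location of the saddle point?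

A: Regarding its place, the blind forecast that the transition state would be early does not hold: judged by how far the bond changes have come, the transition state is central.

B: Which of the two sigma bonds is further along there?

A: In the computed bond orders, at the transition state, C5-C3 is less advanced than O1-C4. Over the whole stretch, O1-C4 reaches half of its change at 38% of the stretch of the path in which the bonds change, and C5-C3 reaches half of its change at 56% of that stretch.

B: So, the sequence.

A: The blind forecast that O1-C4 would change before C5-C3 along the path holds: along the path O1-C4 changes before C5-C3.

B: Is there any pause between the two changes?

A: As to the shape of the path, the forecast that the path would run in one stage holds: along the path the bonds change in one stage.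

B: Then go to the product end. What is there to look at?

A: The new carbon-carbon bond and the distance between O1 and C4, now parts of an aldehyde and a terminal alkene: 98% into the stretch of the path in which the bonds change, the electronic energy at B3LYP-D3(BJ)/def2-SVP in the gas phase stands at 7.4 kcal/mol below the minimum at the reactant end of the path; C5-C3 is 1.67 Å long (bond order 0.90), O1-C4 is 2.43 Å long (0.04).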